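`C[Si](C)(C)O[C@@H:5]1[C:6](C)=[C:3](C)[C:9]1=O`

The bonds to be made and broken lie among C3, C5, C6 and C9 in the reaction `C[Si](C)(C)O[C@@H:5]1[C:6](C)=[C:3](C)[C:9]1=O>>C[Si](C)(C)O/[CH:5]=[C:6](\C)[C:3](C)=[C:9]=O`. As drawn, from left to right, this step is an electrocyclic ring opening of a cyclobutenone to a vinylketene. The reactant `C[C:3]1=[C:6](C)[C@@H:5](O[Si](C)(C)C)[C:9]1=O` is a four-membered ring ketone with one double bond in the ring. The ring atoms are C9, C3, C6 and C5, in that order, and C5 closes back onto C9. C9 is the carbonyl carbon. C3 and C6 share the ring double bond, and each carries a methyl group. C5 is a stereocentre bearing one hydrogen and a trimethylsilyloxy group, attached through its oxygen. One bond breaks, C9-C5, and the ring opens; no new pair of atoms becomes bonded. C9-C3 rises to a double bond. C3-C6 drops to a single bond. C6-C5 rises to a double bond. The product `C[C:3](=[C:9]=O)/[C:6](C)=[CH:5]/O[Si](C)(C)C` is an open chain with a ketene unit at one end, in which C9 has a double bond to C3 and a double bond to oxygen. At the other end stands C5, now a doubly bonded carbon with its hydrogen and trimethylsilyloxy group. Across C6-C5, the drawn configuration places the oxygen on C5 trans to C3. Reaction energies are differences between the reactant and the product, each at its lowest located minimum; the geometries come from B3LYP-D3(BJ)/def2-SVP and stay the same at both levels; all energies are electronic energies in the gas phase. For this step the calculation gives a reaction energy of 3.3 kcal/mol at B3LYP-D3(BJ)/def2-SVP and of 0.7 kcal/mol at B3LYP-D3(BJ)/def2-TZVP, a shift of -2.6 kcal/mol. Within the class, over 919 counted steps, the shift has a median of -1.8 kcal/mol, eight of ten from -2.9 kcal/mol to -0.7 kcal/mol; this step, one of those counted, lies inside that span. On a further step of the class, the estimate of the reaction energy at B3LYP-D3(BJ)/def2-TZVP is the value at B3LYP-D3(BJ)/def2-SVP less 1.8 kcal/mol, with a margin of 1.1 kcal/mol, as far as that span reaches from the median; it is the shift's spread that the margin measures: how near either level comes to the true value is another matter. Applied to this step, the rule turns 3.3 kcal/mol into 1.5 kcal/mol (less 1.8 kcal/mol); at B3LYP-D3(BJ)/def2-TZVP the calculation gives 0.7 kcal/mol, 0.8 kcal/mol away, inside the margin.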